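The bonds to be made and broken can be read off the drawing `CCO[c:4]1nc[cH:8][n:3][n:1]1.c1cc(C[C:9]#[CH:7])co1>>CCO[c:4]1nc[cH:8][c:9](Cc2ccoc2)[cH:7]1.[N:3]#[N:1]`: C4-C7 and C8-C9 form, while C4-N1 and N3-C8 break. In the triazine `CCO[c:4]1nc[cH:8][n:3][n:1]1`, the six-membered ring holds three nitrogen atoms, and N1 and N3 are bonded to each other. C4 carries the ethoxy group and is bonded to N1, whereas C8 carries a hydrogen and is bonded to N3. In the alkyne `[CH:7]#[C:9]Cc1ccoc1`, C7 is the terminal carbon, and C9 carries the methylene group that links the triple bond to a furan ring. Once both new bonds stand and both ring bonds are gone, N1 and N3 have left as `N#N`. What remains is a new six-membered ring with one nitrogen atom, in which C7 lies between C4 and C9.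

As drawn, from left to right, this step is a Diels-Alder reaction of a triazine or pyridazine with an alkyne in which dinitrogen leaves in the same kinetic step. From the saddle point the path followed at this level leads down to the aromatic ring and dinitrogen; at the bicyclic adduct's geometry, far below the saddle point, it crosses a nearly flat shelf, falling only a little, without stopping at a minimum: on this path cycloaddition and loss of dinitrogen are one step.

The saddle point and the minima on both sides were optimised at B3LYP-D3(BJ)/def2-SVP, and each further level is a single point on those structures. The scope of this case is therefore narrow: one saddle point, one set of structures, four levels. How high is the barrier at each level, how large is the reaction energy, and by how much does the barrier differ from that at the level of the optimisation?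

For the discussion of these questions, the level is B3LYP-D3(BJ)/def2-SVP in the gas phase, the energies are given in electronic energy and a barrier is counted from the separated molecules, unless something else is named. On this basis, the calculation arrives at a 21.4 kcal/mol barrier at B3LYP-D3(BJ)/def2-SVP in the gas phase, in electronic energy, above the separated molecules. For the overall step, it finds a reaction energy of -98.6 kcal/mol at B3LYP-D3(BJ)/def2-SVP in the gas phase, in electronic energy, between the separate, relaxed molecules of the two sides.

The first single point retains the functional of the optimisation and exchanges the basis set. Here the saddle point stands at a 19.9 kcal/mol barrier at B3LYP-D3(BJ)/6-31G(d)//B3LYP-D3(BJ)/def2-SVP in the gas phase, in electronic energy, above the separated molecules. The step as a whole comes to a reaction energy of -99.1 kcal/mol at B3LYP-D3(BJ)/6-31G(d)//B3LYP-D3(BJ)/def2-SVP in the gas phase, in electronic energy, between the separate, relaxed molecules of the two sides. In electronic energy in the gas phase, the change from B3LYP-D3(BJ)/def2-SVP to B3LYP-D3(BJ)/6-31G(d)//B3LYP-D3(BJ)/def2-SVP lowers the barrier, counted from the separated molecules, by 1.5 kcal/mol.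

The next single point returns to the basis set of the optimisation and exchanges the functional. The same saddle point now has a 24.2 kcal/mol barrier at ωB97X-D/def2-SVP//B3LYP-D3(BJ)/def2-SVP in the gas phase, in electronic energy, above the separated molecules. The overall step has a reaction energy of -100.6 kcal/mol at ωB97X-D/def2-SVP//B3LYP-D3(BJ)/def2-SVP in the gas phase, in electronic energy, between the separate, relaxed molecules of the two sides. In electronic energy in the gas phase, the change from B3LYP-D3(BJ)/def2-SVP to ωB97X-D/def2-SVP//B3LYP-D3(BJ)/def2-SVP raises the barrier, counted from the separated molecules, by 2.8 kcal/mol.

The last single point retains this second functional and exchanges the basis set once again. The calculation now yields a 25.8 kcal/mol barrier at ωB97X-D/6-311+G(d,p)//B3LYP-D3(BJ)/def2-SVP in the gas phase, in electronic energy, above the separated molecules. For the two sides of the step, it yields a reaction energy of -100.3 kcal/mol at ωB97X-D/6-311+G(d,p)//B3LYP-D3(BJ)/def2-SVP in the gas phase, in electronic energy, between the separate, relaxed molecules of the two sides. In electronic energy in the gas phase, the change from B3LYP-D3(BJ)/def2-SVP to ωB97X-D/6-311+G(d,p)//B3LYP-D3(BJ)/def2-SVP raises the barrier, counted from the separated molecules, by 4.4 kcal/mol.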